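`CC(=O)c1cc[c:1]([S@@+:7]([CH2-:4])[CH2:9][CH3:3])cc1`

The sulfur atom S7 in `CC(=O)c1cc[c:1]([S@@+:7]([CH2-:4])[CH2:9][CH3:3])cc1>>CC(=O)c1cc[c:1]([S:7][CH3:4])cc1.[CH2:9]=[CH2:3]` bears a formal positive charge and three carbon groups: the methylene carbon C4, which carries the formal negative charge; an ethyl group, bonded through its methylene carbon C9; and an aryl group, bonded through C1. The step drawn here, read from left to right, is an alpha',beta elimination of a free sulfonium ylide over five centres, the ylide carbon taking the beta hydrogen, giving an alkene and a sulfide. The beta hydrogen H3 is bonded to C3, the methyl carbon of the ethyl group, and C3 is bonded to C9. The aryl group is a benzene ring with an acetyl group para to C1. S7 is drawn as a stereocentre, its three carbon groups all different. Two bonds break, H3-C3 and C9-S7, and one forms, H3-C4, while C3-C9 rises to a double bond. New on the product side are a methyl group at C4, on a neutral sulfur S7 that now bears only C4 and C1, and the molecule of ethene, made up of the methylene ends C3 and C9. Both barriers count from the reactant at its lowest located minimum, at B3LYP-D3(BJ)/def2-SVP in the gas phase, with geometries and harmonic frequencies of that level; in this class one molecule passes through the saddle point. No vibration is ever at rest; what all of them keep at absolute zero is the zero-point energy, and its change enters the barrier. A correction of -2.3 kcal/mol leads from this step's barrier of 11.7 kcal/mol in electronic energy to 9.4 kcal/mol with zero-point energy. In the 62 steps counted for this class the median correction is -2.2 kcal/mol, four in five from -2.4 kcal/mol to -1.9 kcal/mol; this step's correction lies inside that range. A margin of 0.3 kcal/mol around the electronic barrier less 2.2 kcal/mol took in at least four in five of these steps: keep it for a further step. On this step the rule predicts 9.5 kcal/mol, the calculation finds 9.4 kcal/mol, 0.1 kcal/mol away, inside the margin. With the geometries unchanged, a better level, ωB97M-V/def2-TZVP, gives this step an electronic barrier of 20.2 kcal/mol.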